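How far does the barrier of this step depend on the level of theory?

Start with the bonds in `O=[C:8]1[CH2:9][C@:5](c2ccccc2)(C2CC2)[O:3]1>>O=[C:8]=[O:3].c1ccc([C:5](C2CC2)=[CH2:9])cc1`. C9-C8 and C5-O3 have to break, and those two are the only bonds that are lost. C9-C5 rises to a double bond, and O3-C8 rises to a double bond. On the left, the atoms C8, C9, C5 and O3 make a four-membered ring, with a carbonyl oxygen on C8 and with a phenyl ring and a cyclopropyl ring on C5. On the right, that ring has come apart into two molecules: C8 stands between its two oxygens, and C5 keeps both of its rings and has C9 as a methylene end.

The step drawn here, read from left to right, is a loss of carbon dioxide from a beta-lactone ([2+2] cycloreversion to an alkene).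

The saddle point of this step and the minima on both sides were optimised at B3LYP-D3(BJ)/def2-SVP. Every other level here is a single point on those same geometries. What does going from the geometry's own level to each of the others do to the barrier? How high is the barrier at each one? And what does each level say about the reaction energy? Keep one convention in mind: unless something else is named, an energy here is an electronic energy at B3LYP-D3(BJ)/def2-SVP in the gas phase, and a barrier is counted from the reactant at its lowest located minimum.

Take the shifts one level at a time. Begin with the level that differs from the geometry's own in its basis set alone. Set against B3LYP-D3(BJ)/def2-SVP, B3LYP-D3(BJ)/6-31G(d)//B3LYP-D3(BJ)/def2-SVP lowers the barrier, counted from the reactant at its lowest located minimum, by 1.4 kcal/mol, both in electronic energy in the gas phase. On that same basis set, another functional comes in. Set against B3LYP-D3(BJ)/def2-SVP, M06-2X/6-31G(d)//B3LYP-D3(BJ)/def2-SVP raises the barrier, counted from the reactant at its lowest located minimum, by 9.3 kcal/mol, both in electronic energy in the gas phase. Then comes a level with a new functional and a new basis set. Set against B3LYP-D3(BJ)/def2-SVP, ωB97M-V/def2-TZVP//B3LYP-D3(BJ)/def2-SVP raises the barrier, counted from the reactant at its lowest located minimum, by 5.5 kcal/mol, both in electronic energy in the gas phase. The last two levels share one functional and differ in basis set. Set against B3LYP-D3(BJ)/def2-SVP, ωB97X-D/6-311+G(d,p)//B3LYP-D3(BJ)/def2-SVP raises the barrier, counted from the reactant at its lowest located minimum, by 3.3 kcal/mol, both in electronic energy in the gas phase. Set against B3LYP-D3(BJ)/def2-SVP, ωB97X-D/def2-TZVP//B3LYP-D3(BJ)/def2-SVP raises the barrier, counted from the reactant at its lowest located minimum, by 4.0 kcal/mol, both in electronic energy in the gas phase.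

Now the barriers themselves, in the same order, with the geometry's own level in front: the barrier in electronic energy above the reactant at its lowest located minimum in the gas phase, always with the saddle point and the minima on both sides as optimised at B3LYP-D3(BJ)/def2-SVP, comes to 29.6 kcal/mol at B3LYP-D3(BJ)/def2-SVP, 28.1 kcal/mol at B3LYP-D3(BJ)/6-31G(d), 38.9 kcal/mol at M06-2X/6-31G(d), 35.1 kcal/mol at ωB97M-V/def2-TZVP, 32.9 kcal/mol at ωB97X-D/6-311+G(d,p) and 33.5 kcal/mol at ωB97X-D/def2-TZVP.

What about the two sides of the step, taken apart from the saddle point? The calculation arrives at a reaction energy in electronic energy between the separate, relaxed molecules of the two sides at B3LYP-D3(BJ)/def2-SVP in the gas phase that comes to -7.9 kcal/mol. Beside it stands a reaction energy in electronic energy between the separate, relaxed molecules of the two sides at B3LYP-D3(BJ)/6-31G(d)//B3LYP-D3(BJ)/def2-SVP in the gas phase that comes to -6.6 kcal/mol, and next comes a reaction energy in electronic energy between the separate, relaxed molecules of the two sides at M06-2X/6-31G(d)//B3LYP-D3(BJ)/def2-SVP in the gas phase that comes to -2.6 kcal/mol. The remaining three entries are a reaction energy in electronic energy between the separate, relaxed molecules of the two sides at ωB97M-V/def2-TZVP//B3LYP-D3(BJ)/def2-SVP in the gas phase that comes to -6.7 kcal/mol, a reaction energy in electronic energy between the separate, relaxed molecules of the two sides at ωB97X-D/6-311+G(d,p)//B3LYP-D3(BJ)/def2-SVP in the gas phase that comes to -7.8 kcal/mol and a reaction energy in electronic energy between the separate, relaxed molecules of the two sides at ωB97X-D/def2-TZVP//B3LYP-D3(BJ)/def2-SVP in the gas phase that comes to -9.1 kcal/mol.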